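How does this ring come apart when it gives up its sulfur dioxide?

Let us start with the drawing, and take it slowly: `O=[S:9]1(=O)[CH2:1][CH:8]=[CH:4][C:2](c2cccnc2)=[CH:6][CH2:7]1>>O=[S:9]=O.c1cncc(/[C:2](=[CH:4]/[CH:8]=[CH2:1])[CH:6]=[CH2:7])c1`.

On the left stands a seven-membered ring. The sulfur atom S9 carries two oxygens, and its neighbours in the ring are the methylene carbons C1 and C7. C1 is joined to C8, which is double-bonded to C4. C7 is joined to C6, which is double-bonded to C2. A single bond links C4 to C2, and C2 bears a pyridine ring, attached at that ring's third position, in place of a hydrogen. Counting from S9 along the ring, C2 lies three bonds away through C7 and C6, and four bonds away through C1, C8 and C4. The two sulfur-carbon bonds therefore have different surroundings.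

On the right stand two species: sulfur dioxide, made of S9 and its two oxygens, and an open chain of six carbons running C1, C8, C4, C2, C6, C7, with the pyridine ring still on C2. Reading across the arrow, C1-S9 breaks and C7-S9 breaks. In the chain, C1-C8 rises to a double bond, C4-C2 rises to a double bond, C6-C7 rises to a double bond, C8-C4 drops to a single bond and C2-C6 drops to a single bond. No bond of the pyridine ring changes as drawn.

As drawn, from left to right, this step is a cheletropic loss of sulfur dioxide from a 2,7-dihydrothiepine 1,1-dioxide to a hexa-1,3,5-triene whose middle double bond is cis along the chain.

Two conventions before we walk the path. Barriers are counted from the minimum at the reactant end of the path; unless something else is named they are given in electronic energy, in the gas phase, at B3LYP-D3(BJ)/def2-SVP. Also, by bond order is meant the Wiberg bond order in the IAO basis, by charge the IAO charge.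

Where does the transition state lie? The transition state lies at 51% of the stretch of the path in which the bonds change.

Look at S9 and the bonds C1-S9 and C7-S9. At 50% of the stretch of the path in which the bonds change the electronic energy at B3LYP-D3(BJ)/def2-SVP in the gas phase is 20.1 kcal/mol above the minimum at the reactant end of the path, with C1-S9 at 2.24 Å (bond order 0.35), C7-S9 at 2.52 Å (0.20).

How high is the barrier of the step? The calculation finds a barrier in electronic energy above the minimum at the reactant end of the path at B3LYP-D3(BJ)/def2-SVP in the gas phase that comes to 20.1 kcal/mol. Right beside it stands a barrier in electronic energy above the minimum at the reactant end of the path at ωB97M-V/def2-TZVP//B3LYP-D3(BJ)/def2-SVP in the gas phase that comes to 37.3 kcal/mol.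

How far have the two breaking bonds come at the transition state? The two breaking bonds have made 66% of their change in bond order at the transition state, on average: by that measure (under 40% early, over 60% late) it is late; where it lies on the way, in per cent of the stretch, is another measure. The path runs in one stage.

Now return to S9 and its neighbours C1 and C7. At 97% of the stretch of the path in which the bonds change the electronic energy at B3LYP-D3(BJ)/def2-SVP in the gas phase is 16.1 kcal/mol above the minimum at the reactant end of the path, with C1-S9 at 2.70 Å (bond order 0.09), C7-S9 at 2.94 Å (0.03).

The point at 97% of that stretch is not the path's end: its energy stands 3.2 kcal/mol above the minimum at the product end of the path. The step carries a reaction energy in electronic energy between the minima at the two ends of the path at B3LYP-D3(BJ)/def2-SVP in the gas phase that comes to 12.9 kcal/mol. This step's reaction energy is better taken from ωB97M-V/def2-TZVP, which on the same geometries gives +23.7 kcal/mol.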